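The problem as it is set. The reaction is `O=[C:5](CN1C[CH2:9]1)[NH2:6]>>O=[C:5]1CN2C[C@@H:9]21.[NH3:6]`. How high is the barrier, and which of the two forming bonds, N6-H9 or C5-C9, is further along at the transition state? The convention is this: what follows is electronic energy with zero-point energy at ωB97X-D3/def2-TZVP in the gas phase wherever nothing else is named, with each barrier counted from the reactant as the data set optimised it. The energies at ωB97X-D3/def2-TZVP are those of the data set of Grambow, Pattanaik and Green; the set checked that the motion of the imaginary mode fits the bonds that change and reports no path followed down from the saddle point; bond orders, charges and any energy named at B3LYP-D3(BJ)/def2-SVP are ours, on the data set's geometries.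

I read the structures. The reactant `[NH2:6][C:5](=O)CN1C[CH2:9]1` has a primary amide. Its carbonyl carbon is C5 and its amino nitrogen is N6. A methylene group joins C5 to the nitrogen of a three-membered ring. C9 is a carbon of that ring and carries H9.

I list the bonds. N6-C5 breaks. C9-H9 breaks. N6-H9 forms, which gives ammonia. C5-C9 forms, so a four-membered ring with the carbonyl group closes onto the three-membered one. I commit to that list.

What kind of transition state? The reacting atoms are C5, N6, H9 and C9. They make a ring of four atoms. One saddle point has to hold all four changes.

How high should it be? The forecaster reasoned that ammonia should be a poor leaving group from a carbonyl carbon. It thought the bond from C9 to its hydrogen would be strong and not acidic. It also expected the product, with a second small ring, to lie above the reactant. On all this the forecaster expected a demanding four-centre exchange.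

For the climb the calculation gives a barrier of 91.0 kcal/mol in electronic energy with zero-point energy at ωB97X-D3/def2-TZVP in the gas phase (above the reactant as the data set optimised it). On the height: the blind forecast of 72.0 kcal/mol for the barrier in electronic energy with zero-point energy at ωB97X-D3/def2-TZVP in the gas phase (above the reactant as the data set optimised it) came out 19.0 kcal/mol too low. Between the two sides the calculation gives a reaction energy of 32.2 kcal/mol in electronic energy with zero-point energy at ωB97X-D3/def2-TZVP in the gas phase (between the two sides as the data set optimised them). The way back then has a reverse barrier of 58.8 kcal/mol in electronic energy with zero-point energy at ωB97X-D3/def2-TZVP in the gas phase (above the products as the data set optimised them together, as one complex).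

Now the geometry. The forecaster reasoned that the amide bond should be stretched yet not severed, since it thought the new carbon-carbon bond would still need the nitrogen nearby. It pictured the hydrogen roughly between its two partners, and it expected it to lean toward nitrogen.

I take the amide bond and set the two pictures side by side. The calculation gives an N6-C5 distance of 1.35 Å in the reactant as the data set optimised it and an N6-C5 distance of 1.58 Å at the transition state. On this distance: the forecast of 1.85 Å for N6-C5 came out 0.27 Å too long. I turn to the hydrogen at the saddle point. The calculation gives an N6-H9 distance of 1.08 Å and a C9-H9 distance of 1.77 Å. On the distance to nitrogen: the forecast of 1.35 Å for N6-H9 came out 0.27 Å too long. The remaining edge of the ring shows a C5-C9 distance of 2.22 Å.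

How far has each bond come? I need a measure, and the bond orders are of Wiberg's kind, in the IAO basis and the charges are IAO charges, at B3LYP-D3(BJ)/def2-SVP on the data set's geometries. For the two forming bonds the calculation finds that the bond order of N6-H9 at the transition state, 0.67, is larger than that of C5-C9, 0.29. In shares of change, N6-H9 stands at 74% of its change in bond order at the transition state, and C5-C9 stands at 29% of its change in bond order. For the breaking bonds, C9-H9 stands at 83% of its change in bond order, and N6-C5 stands at 39% of its change in bond order. On which bond is further along: C9-H9 is further along than C5-C9 at the transition state, and at the transition state, N6-H9 is further along than N6-C5.

What sits on C9 with its hydrogen at that distance? The charges give -0.17 e on C9 in the reactant as the data set optimised it and then -0.42 e on C9 at the transition state.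

In short: a barrier of 91.0 kcal/mol in electronic energy with zero-point energy at ωB97X-D3/def2-TZVP in the gas phase (above the reactant as the data set optimised it); N6-H9 further along than C5-C9 at the transition state.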